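`C/[N:2]=[CH:5]/[CH:1]=[C:6](/c1ccoc1)[O:4][SiH:8](C)C>>C[N:2](/[CH:5]=[CH:1]\[C:6](c1ccoc1)=[O:4])[SiH:8](C)C`

`C/[N:2]=[CH:5]/[CH:1]=[C:6](/c1ccco1)[O:4][SiH:8](C)C>>C[N:2](/[CH:5]=[CH:1]\[C:6](c1ccco1)=[O:4])[SiH:8](C)C`

The pair shown is made of two reactions of a single class: from left to right as drawn, a 1,5-shift of a silyl group from oxygen to nitrogen each time.

The single change between the two structures lies in how the furan ring is attached to C6: the 3-furyl member carries it through the ring carbon one atom removed from the ring oxygen, the 2-furyl member through the ring carbon bonded to the ring oxygen. On the left-hand side of each reaction stands an open chain of N2, C5, C1, C6 and O4, with a methyl group on N2, double bonds between N2 and C5 and between C1 and C6, and a dimethylsilyl group on O4. On the right-hand side, those five atoms carry the silyl group on N2 and form a ketone at C6. The N2-Si8 bond forms, and the O4-Si8 bond breaks. The C6-O4 bond rises to a double bond, while the N2-C5 bond and the C1-C6 bond each drop to a single bond. The right-hand side also has a double bond between C5 and C1 that the left-hand side lacks. In both members and on both sides, the furan ring sits on C6, an atom whose bonds change. N2 and Si8 lie further off: on the left-hand side O4 stands between C6 and Si8, and on the right-hand side C1 and C5 stand between C6 and N2.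

One definition serves both members: right-hand side less left-hand side, taken between the reactant and the product, each at its lowest located minimum; the reaction energies compared are electronic ones, from the single level B3LYP-D3(BJ)/def2-SVP; lower means further towards the negative; at 1.0 kcal/mol or less apart, two reaction energies are too close to call; in the solvent model no structure is relaxed again: reactants and products stand as optimised in the gas phase.

In the gas phase, -1.3 kcal/mol is computed as the reaction energy of the 3-furyl member, 0.7 kcal/mol as that of the 2-furyl member; the difference comes to 2.0 kcal/mol, and the lower value belongs to the 3-furyl member.

Taken in a conductor-like polarizable continuum model of acetonitrile, the reaction energy is -2.8 kcal/mol in the 3-furyl member's case and -1.7 kcal/mol in the 2-furyl member's; the 3-furyl member's reaction energy is the lower of the two, by 1.1 kcal/mol.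

Run the 2-furyl member's reaction forwards and the 3-furyl member's backwards, on paper: the energy of that exchange is the 2-furyl member's reaction energy less the 3-furyl member's.

Putting the conductor-like model of acetonitrile in place of the gas phase shifts the 3-furyl member's reaction energy by -1.5 kcal/mol and the 2-furyl member's by -2.4 kcal/mol; with its sign, the difference is +2.0 kcal/mol before and +1.1 kcal/mol after the change, 0.9 kcal/mol apart.

In this class, where 32 pairs of 35 reactions are counted, one reaction energy shifts by 1.1 kcal/mol and a pair's difference by 0.7 kcal/mol (median sizes); in eight pairs out of ten the difference changes by 1.5 kcal/mol at most; a lower member can be named in the gas phase in 20 pairs: in the conductor-like model of acetonitrile the same member is lower in 17, the other in none, and the call is too close in 3; that count includes this pair.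

For one more pair from the class, the difference in the gas phase is kept as the estimate in the conductor-like model of acetonitrile, with 1.5 kcal/mol either way covering eight cases out of ten; of the 20 ranked pairs the ranking survives in 17; for a single reaction energy the median shift is 1.1 kcal/mol, above the difference's 0.7 kcal/mol yet under two times that; the 1.5 kcal/mol reflects how the differences scatter, not how accurate the continuum model is.

For this pair the rule is off by 0.9 kcal/mol, a miss within the 1.5 kcal/mol that covers eight pairs in ten; in the gas phase as in the conductor-like model of acetonitrile, the lower reaction energy belongs to the 3-furyl member.

How often such an estimate holds was counted on some computed cases of the class; for further cases it may hold less often.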